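The step `C/[CH:2]=[CH:8]/[CH:9]=[CH2:5].Fc1ccccc1C[CH:4]=[O:6]>>C[C@H:2]1[CH:8]=[CH:9][CH2:5][O:6][C@H:4]1Cc1ccccc1F` has to make two bonds, C2-C4 and C5-O6. C2-C8, C9-C5 and C4-O6 each drop to a single bond, and C8-C9 rises to a double bond. The step drawn here, read from left to right, is a hetero-Diels-Alder reaction of a diene with a heterodienophile. C2 is the diene carbon that bears the methyl group, and C5 is the methylene end of the same chain. C4 is the carbonyl carbon, joined to the methylene group of the fluorobenzyl substituent, and O6 is its oxygen. In the drawn product C2, C8, C9, C5, O6 and C4 make up a six-membered ring, with the methyl group on C2 and the fluorobenzyl group on C4.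

The calculation locates an endo saddle point at B3LYP-D3(BJ)/def2-SVP in the gas phase, where the reacting atoms form a ring of six atoms; the minima on both sides were optimised at that level too. Every other level below is a single point on those structures. How high is the barrier over the separated molecules, and how far does that number differ from level to level? What does each level give for the reaction energy? What follows is electronic energy at B3LYP-D3(BJ)/def2-SVP in the gas phase, with each barrier counted from the separated molecules, wherever nothing else is named.

The reference for this saddle point is a barrier that comes to 20.4 kcal/mol in electronic energy above the separated molecules at B3LYP-D3(BJ)/def2-SVP in the gas phase. Single points on the same structures yield a barrier that comes to 28.4 kcal/mol in electronic energy above the separated molecules at B3LYP/6-31G(d)//B3LYP-D3(BJ)/def2-SVP in the gas phase. The next single point returns a barrier that comes to 19.5 kcal/mol in electronic energy above the separated molecules at B3LYP-D3(BJ)/6-31G(d)//B3LYP-D3(BJ)/def2-SVP in the gas phase. On that basis set, a change of functional brings a barrier that comes to 21.8 kcal/mol in electronic energy above the separated molecules at M06-2X/6-31G(d)//B3LYP-D3(BJ)/def2-SVP in the gas phase. The remaining level supplies a barrier that comes to 27.0 kcal/mol in electronic energy above the separated molecules at ωB97X-D/def2-TZVP//B3LYP-D3(BJ)/def2-SVP in the gas phase.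

Now the reaction energies, in the same order of levels. The level of the optimisation itself assigns the step a reaction energy that comes to -25.6 kcal/mol in electronic energy between the separate, relaxed molecules of the two sides at B3LYP-D3(BJ)/def2-SVP in the gas phase. The series of single points opens with a reaction energy that comes to -17.6 kcal/mol in electronic energy between the separate, relaxed molecules of the two sides at B3LYP/6-31G(d)//B3LYP-D3(BJ)/def2-SVP in the gas phase. Next stands a reaction energy that comes to -25.5 kcal/mol in electronic energy between the separate, relaxed molecules of the two sides at B3LYP-D3(BJ)/6-31G(d)//B3LYP-D3(BJ)/def2-SVP in the gas phase. The third single point yields a reaction energy that comes to -32.6 kcal/mol in electronic energy between the separate, relaxed molecules of the two sides at M06-2X/6-31G(d)//B3LYP-D3(BJ)/def2-SVP in the gas phase. The series closes with a reaction energy that comes to -25.0 kcal/mol in electronic energy between the separate, relaxed molecules of the two sides at ωB97X-D/def2-TZVP//B3LYP-D3(BJ)/def2-SVP in the gas phase.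

How far does each barrier lie from the reference? From B3LYP-D3(BJ)/def2-SVP to B3LYP/6-31G(d)//B3LYP-D3(BJ)/def2-SVP the barrier, counted from the separated molecules, rises by 8.0 kcal/mol; both barriers are in electronic energy in the gas phase. Next in the series, from B3LYP-D3(BJ)/def2-SVP to B3LYP-D3(BJ)/6-31G(d)//B3LYP-D3(BJ)/def2-SVP the barrier, counted from the separated molecules, moves by 0.9 kcal/mol: the two values count as about the same; both barriers are in electronic energy in the gas phase. For the third single point, from B3LYP-D3(BJ)/def2-SVP to M06-2X/6-31G(d)//B3LYP-D3(BJ)/def2-SVP the barrier, counted from the separated molecules, rises by 1.4 kcal/mol; both barriers are in electronic energy in the gas phase. Finally, from B3LYP-D3(BJ)/def2-SVP to ωB97X-D/def2-TZVP//B3LYP-D3(BJ)/def2-SVP the barrier, counted from the separated molecules, rises by 6.6 kcal/mol; both barriers are in electronic energy in the gas phase.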